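`C[C@@:5]12CC[C@@H:6]([N:7]=[N:1]1)[N:3]=[N:2]2>>C[C:5]1=[N:1][N:7]=[CH:6]CC1.[N:3]#[N:2]`

`C[C@@:5]12[C@H](Oc3ccccc3)C[C@@H:6]([N:7]=[N:1]1)[N:3]=[N:2]2>>C[C:5]1=[N:1][N:7]=[CH:6]C[C@H]1Oc1ccccc1.[N:3]#[N:2]`

As drawn, from left to right, either reaction is a retro-Diels-Alder loss of dinitrogen from the bridged adduct of an azine and an alkene or allene.

The hydrogen member and the phenoxy member share one framework. Each reactant is a bridged bicycle with two bridgehead carbons and three bridges of two atoms each. The bridgeheads are C5, which carries a methyl group, and C6, which carries a hydrogen. Two of the bridges are nitrogen pairs, each joined by a double bond: N1 with N7, and N2 with N3. The third bridge consists of two carbons.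

In both members two bonds break and no bond forms: C5-N2 and N3-C6, which tie the N2 and N3 pair to the bridgeheads. In the same step C5-N1 rises to a double bond, C6-N7 rises to a double bond, and N7-N1 drops to a single bond. N2-N3, drawn double in the reactant, is the triple bond of dinitrogen in the products.

The one change lies in the carbon bridge. Its carbon bonded to C5 is a methylene in the hydrogen member; in the phenoxy member a phenoxy group, attached through its oxygen, replaces one of that carbon's hydrogens. This carbon is next to a reacting atom, and none of its own bonds breaks.

Each member gives dinitrogen and a ring of six atoms, two of them adjacent nitrogens, with two carbon-nitrogen double bonds. In the phenoxy member's product ring, the phenoxy group remains on the carbon beside the methyl-bearing carbon.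

Both kinds of energy rest on the geometries computed at B3LYP-D3(BJ)/def2-SVP, and the harmonic frequencies are computed there too; the two barriers have the same kind of zero: the reactant at its lowest located minimum; every barrier below is computed at B3LYP-D3(BJ)/def2-SVP in the gas phase; gaps of 1.0 kcal/mol or less are left uncalled; the free energies are for 298.15 K, each molecule taken as an ideal gas at 1 atm.

For the hydrogen member the barrier in electronic energy is 9.8 kcal/mol, for the phenoxy member it is 8.7 kcal/mol; the phenoxy member's is the lower by 1.1 kcal/mol.

In free energy the calculation gives 7.6 kcal/mol for the hydrogen member and 6.6 kcal/mol for the phenoxy member: 1.0 kcal/mol apart, and so too close to call.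

With the change of the kind of energy the hydrogen member's barrier moves by -2.2 kcal/mol and the phenoxy member's by -2.1 kcal/mol; with its sign, as the phenoxy member's barrier less the hydrogen member's, the gap reads -1.1 kcal/mol and then -1.0 kcal/mol: a move of 0.1 kcal/mol.

Taking the counted pairs of the class together, 416 pairs of 385 reactions, the median size of a barrier's move is 2.2 kcal/mol, that of a gap's move 0.1 kcal/mol; 0.3 kcal/mol or less is the move of eight gaps in ten; the order that is called in electronic energy, in 71 pairs, stands in free energy in 44, is turned round in none and is too close to call in 27; the class's count takes in this pair too.

Should a further pair of this class come up, carry the gap over from electronic energy to free energy unchanged and allow 0.3 kcal/mol, which covers eight cases of ten; a barrier by itself moves by 2.2 kcal/mol in the median, at least twice as far as a gap (0.1 kcal/mol); what is counted is what the change of the kind of energy does to a pair's gap, not the error of the harmonic treatment.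

This pair's gap moves by 0.1 kcal/mol, within the allowance of 0.3 kcal/mol; the order of the two is called in electronic energy and too close to call in free energy.

How often such an estimate holds was counted on some computed cases of the class; for further cases it may hold less often.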